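Good morning, everyone. In `[F:8][C:5][F:6].CC(C)(c1ccccc1)[C:1]#[CH:4]>>CC(C)(c1ccccc1)[C:1]1=[CH:4][C@@:5]1([F:8])[F:6]` you have two bonds to make, C5-C4 and C5-C1, and the drawing shows none to break. Take a look at the left side. C5 is the carbene carbon, and it carries F8 and F6. C4 is the alkyne end that bears the hydrogen, and C1 is the alkyne carbon joined to the quaternary carbon with its two methyl groups and its phenyl ring. On the right, C4-C1 is drawn as a double bond, where the left side has a triple bond. The product holds a three-membered ring. Its ring atoms are C1, C4 and C5.

As drawn, from left to right, this step is an addition of a singlet carbene to an alkyne (a cyclopropene forms).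

Now, how high is the barrier of this step? One saddle point can be quoted as several numbers, all of them correct. Which kind of energy do you take? From which starting point do you count?

Let us fix a reference. Unless something else is named, barriers are counted from the separated molecules and given in electronic energy, in the gas phase, at ωB97M-V/def2-TZVP//B3LYP-D3(BJ)/def2-SVP. On that footing the step has a barrier of 12.2 kcal/mol in electronic energy above the separated molecules at ωB97M-V/def2-TZVP//B3LYP-D3(BJ)/def2-SVP in the gas phase.

Now walk along the kinds of energy, one at a time, and keep the separated molecules as your zero. The first stop brings a barrier of 12.9 kcal/mol in electronic energy with zero-point energy above the separated molecules at ωB97M-V/def2-TZVP//B3LYP-D3(BJ)/def2-SVP in the gas phase. Enthalpy comes next, with a barrier of 12.5 kcal/mol in enthalpy above the separated molecules at ωB97M-V/def2-TZVP//B3LYP-D3(BJ)/def2-SVP in the gas phase. And free energy? The saddle point then has a barrier of 23.9 kcal/mol in free energy (harmonic, 1 atm) above the separated molecules at ωB97M-V/def2-TZVP//B3LYP-D3(BJ)/def2-SVP in the gas phase.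

The treatment of low modes after Grimme places each vibration's entropy between that of a harmonic oscillator and that of a free rotor, the softer the vibration the closer to the rotor, while zero-point energy and enthalpy stay harmonic. Treated that way, the same saddle point has a barrier of 24.9 kcal/mol in free energy (low modes after Grimme, 1 atm) above the separated molecules at ωB97M-V/def2-TZVP//B3LYP-D3(BJ)/def2-SVP in the gas phase.

What about the standard state? Move it over and the harmonic treatment shows a barrier of 22.0 kcal/mol in free energy (harmonic, 1 M) above the separated molecules at ωB97M-V/def2-TZVP//B3LYP-D3(BJ)/def2-SVP in the gas phase. Both changes at once give a barrier of 23.0 kcal/mol in free energy (low modes after Grimme, 1 M) above the separated molecules at ωB97M-V/def2-TZVP//B3LYP-D3(BJ)/def2-SVP in the gas phase.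

Up to now every count has begun at the separated molecules. Your two partners also form a complex, and the minimum at the reactant end of the path is a starting point of its own. From that complex the step has a barrier of 14.8 kcal/mol in electronic energy above the complex of the two partners at ωB97M-V/def2-TZVP//B3LYP-D3(BJ)/def2-SVP in the gas phase. The harmonic treatment from there comes with a barrier of 17.2 kcal/mol in free energy (harmonic, 1 atm) above the complex of the two partners at ωB97M-V/def2-TZVP//B3LYP-D3(BJ)/def2-SVP in the gas phase.

How far apart do the two zeros lie? Counted from the complex of the two partners the barrier in electronic energy at B3LYP-D3(BJ)/def2-SVP in the gas phase is 4.3 kcal/mol higher than counted from the separated molecules. One caution: in a basis of this size each partner borrows the other's basis functions once the two are close, which lowers the complex and the transition state by a few kcal/mol against the separated molecules (basis-set superposition).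

Where does the step lead, once you are past the saddle point?

The step shows a reaction energy of -48.6 kcal/mol in electronic energy between the minima at the two ends of the path at ωB97M-V/def2-TZVP//B3LYP-D3(BJ)/def2-SVP in the gas phase.

The path shows a reaction energy of -53.6 kcal/mol in electronic energy between the minima at the two ends of the path at B3LYP-D3(BJ)/def2-SVP in the gas phase.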